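What could the forecaster see, and what lay out of its sight? It had the structures, the bonds that change, the level and the medium. It had no number from the calculation, so whatever it said had to come from the drawing. That drawing is `C[S:2]Cc1cc(F)cc(F)c1.COC(=O)[CH2:5][Cl:6]>>COC(=O)[CH2:5][S@@+:2](C)Cc1cc(F)cc(F)c1.[Cl-:6]`. As drawn, from left to right, this step is a bimolecular alkylation of a sulfide by an alkyl halide to a sulfonium salt. Partner A is `C[S:2]Cc1cc(F)cc(F)c1`, which bears S2, and partner B is `COC(=O)[CH2:5][Cl:6]`, which bears C5 and Cl6.

Anyone can read a few things off these structures. S2 bears a methyl group and a benzyl group whose ring carries two fluorine atoms. C5 bears Cl6 and the ester group. S2-C5 forms and C5-Cl6 breaks, and two neutral molecules give a sulfonium cation and a chloride anion.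

From there the forecaster had to reason its way to a barrier. The forecaster reasoned that the ester group next to C5 would make this carbon a good electrophile and would lower the barrier. It thought the two ring fluorines would make S2 a somewhat weaker nucleophile, but that the effect through a methylene should stay small. The forecaster argued that a large polarizable sulfur should hold the barrier down, while it expected the new positive charge on sulfur and the new chloride to cost energy. The forecaster concluded with one figure for the barrier, counted from the encounter complex. The forecaster expected C5-Cl6 to be stretched at the transition state, and it expected S2-C5 to be long there since sulfur is a large atom. The forecaster reasoned that the polar medium would stabilize the developing charges; it concluded that the transition state would be central.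

Each of these claims needs its own test. What must be known to begin with is the shape of the path. The path has a single stage.

Next come the lengths, and the forming bond is the place to start. How long is S2-C5 at the saddle point, and what does it reach? The calculation has S2-C5 at 1.83 Å at the product end of the path and S2-C5 at 2.43 Å at the transition state. The forecast of 2.45 Å for S2-C5 was 0.02 Å too long, which counts as a hit.

What of the bond that breaks? The optimised structures have C5-Cl6 at 1.82 Å at the reactant end of the path and C5-Cl6 at 2.36 Å at the transition state. The forecast of 2.35 Å for C5-Cl6 was 0.01 Å too short, which counts as a hit. The three reacting atoms define an angle S2-C5-Cl6 of 174° at the transition state.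

Lengths of two different bonds are poor rulers for progress, so a common measure is needed. By bond order is meant the Wiberg bond order in the IAO basis, by charge the IAO charge, at B3LYP-D3(BJ)/ma-def2-SVP (with p functions on hydrogen). The transition state carries an S2-C5 bond order of 0.41 at the transition state and a C5-Cl6 bond order of 0.42. S2-C5 has made 42% of its change in bond order, and C5-Cl6 has made 56% of its change in bond order. The two forming and breaking bonds have made 49% of their change in bond order on average. As for the position of the saddle point on the path, the blind forecast that the transition state would be central holds: the transition state is central.

Where has the charge gone by then? Partner A has given up 0.40 e of charge at the transition state, and partner B has taken up 0.40 e of charge at the transition state. Which atoms hold it? The pair for S2 is 0.06 e on S2 at the reactant end of the path and 0.33 e on S2 at the transition state. The pair for C5 is -0.25 e on C5 at the reactant end of the path and -0.19 e on C5 at the transition state. The pair for Cl6 is -0.13 e on Cl6 at the reactant end of the path and -0.59 e on Cl6 at the transition state.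

That leaves the energies, and their terms have to be fixed beforehand. The level is M06-2X/def2-TZVP//B3LYP-D3(BJ)/ma-def2-SVP (with p functions on hydrogen) in a conductor-like polarizable continuum model of acetonitrile and the energies are given in electronic energy, unless something else is named; a barrier is counted from the complex of the two partners; the geometries were optimised in that medium too. Which pairing of frontier orbitals lies closer? The gap from the HOMO of partner B to the LUMO of partner A at B3LYP-D3(BJ)/ma-def2-SVP (with p functions on hydrogen), 7.0 eV, is larger than the gap from the HOMO of partner A to the LUMO of partner B at B3LYP-D3(BJ)/ma-def2-SVP (with p functions on hydrogen), 5.8 eV.

What does it cost to bring the two partners into the shape of the saddle point? The electronic distortion energy of partner B at B3LYP-D3(BJ)/ma-def2-SVP (with p functions on hydrogen) in a conductor-like polarizable continuum model of acetonitrile, 27.7 kcal/mol, is larger than that of partner A, 0.3 kcal/mol. Set against that stands an electronic interaction energy of -17.8 kcal/mol between the two distorted partners at the transition state at B3LYP-D3(BJ)/ma-def2-SVP (with p functions on hydrogen) in a conductor-like polarizable continuum model of acetonitrile. The 0.3 kcal/mol of electronic energy to distort partner A, the 27.7 kcal/mol of electronic energy to distort partner B and the electronic interaction energy of -17.8 kcal/mol between them add up to the barrier of 10.2 kcal/mol in electronic energy above the separated molecules at B3LYP-D3(BJ)/ma-def2-SVP (with p functions on hydrogen) in a conductor-like polarizable continuum model of acetonitrile.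

For the whole step, the calculation has a reaction energy of 1.6 kcal/mol in electronic energy between the minima at the two ends of the path at M06-2X/def2-TZVP//B3LYP-D3(BJ)/ma-def2-SVP (with p functions on hydrogen) in a conductor-like polarizable continuum model of acetonitrile. How high is the climb that the forecaster tried to name? The step has to clear a barrier of 23.2 kcal/mol in electronic energy above the complex of the two partners at M06-2X/def2-TZVP//B3LYP-D3(BJ)/ma-def2-SVP (with p functions on hydrogen) in a conductor-like polarizable continuum model of acetonitrile. The blind forecast of 23.0 kcal/mol for the barrier in electronic energy above the complex of the two partners at M06-2X/def2-TZVP//B3LYP-D3(BJ)/ma-def2-SVP (with p functions on hydrogen) in a conductor-like polarizable continuum model of acetonitrile was 0.2 kcal/mol too low, which counts as a hit.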